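`Cl/[CH:3]=[CH:7]/[CH:5]=[CH2:1].COC(=O)[CH:8]=[CH2:9]`

Two new bonds have to be made here: C1-C9 forms and C3-C8 forms. Nothing is broken outright. The double bonds C1-C5 and C7-C3 of the diene each drop to a single bond, C9-C8 of the acrylate drops to a single bond, and C5-C7 rises to a double bond. The diene is `[CH2:1]=[CH:5]/[CH:7]=[CH:3]/Cl`, with chlorine on C3, and its partner is `[CH2:9]=[CH:8]C(=O)OC`, with the ester group on C8. The product `COC(=O)[C@H]1CCC=C[C@H]1Cl` is a cyclohexene that carries chlorine and the ester group on neighbouring ring carbons. At the saddle point the reacting atoms form a ring of six atoms, the diene is s-cis and the approach is endo.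

As a bench chemist I want one thing from such a result: how high is the barrier? And a second thing straight away: how does that number depend on the level named beside it? A word on conventions: unless something else is named, an energy here is an electronic energy at B3LYP-D3(BJ)/def2-SVP in the gas phase, and a barrier is counted from the separated molecules. The saddle point and the minima on both sides were optimised at that level, and every other level is a single point on those structures.

What does each change of level do to the barrier? Taking away the dispersion correction is one change: going from B3LYP-D3(BJ)/def2-SVP to B3LYP/def2-SVP//B3LYP-D3(BJ)/def2-SVP, in electronic energy in the gas phase, raises the barrier, counted from the separated molecules, by 10.7 kcal/mol. For another hybrid on the same basis set, going from B3LYP-D3(BJ)/def2-SVP to PBE0-D3(BJ)/def2-SVP//B3LYP-D3(BJ)/def2-SVP, in electronic energy in the gas phase, lowers the barrier, counted from the separated molecules, by 1.6 kcal/mol. With the range-separated hybrid, going from B3LYP-D3(BJ)/def2-SVP to ωB97X-D/def2-SVP//B3LYP-D3(BJ)/def2-SVP, in electronic energy in the gas phase, raises the barrier, counted from the separated molecules, by 4.8 kcal/mol. On the triple-zeta basis set, going from B3LYP-D3(BJ)/def2-SVP to ωB97X-D/def2-TZVP//B3LYP-D3(BJ)/def2-SVP, in electronic energy in the gas phase, raises the barrier, counted from the separated molecules, by 8.9 kcal/mol. Finally, going from B3LYP-D3(BJ)/def2-SVP to ωB97M-V/def2-TZVP//B3LYP-D3(BJ)/def2-SVP, in electronic energy in the gas phase, raises the barrier, counted from the separated molecules, by 7.7 kcal/mol.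

Now the barriers themselves, as a paper quotes them. The geometry's own level has a barrier in electronic energy above the separated molecules at B3LYP-D3(BJ)/def2-SVP in the gas phase that comes to 9.1 kcal/mol. The single points then yield a barrier in electronic energy above the separated molecules at B3LYP/def2-SVP//B3LYP-D3(BJ)/def2-SVP in the gas phase that comes to 19.9 kcal/mol. Next comes a barrier in electronic energy above the separated molecules at PBE0-D3(BJ)/def2-SVP//B3LYP-D3(BJ)/def2-SVP in the gas phase that comes to 7.5 kcal/mol. After that stands a barrier in electronic energy above the separated molecules at ωB97X-D/def2-SVP//B3LYP-D3(BJ)/def2-SVP in the gas phase that comes to 13.9 kcal/mol. The same saddle point also has a barrier in electronic energy above the separated molecules at ωB97X-D/def2-TZVP//B3LYP-D3(BJ)/def2-SVP in the gas phase that comes to 18.0 kcal/mol. The series closes with a barrier in electronic energy above the separated molecules at ωB97M-V/def2-TZVP//B3LYP-D3(BJ)/def2-SVP in the gas phase that comes to 16.8 kcal/mol.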